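At the reactant end of the path stand two separate molecules, the sulfine `CC(C)/[CH:9]=[S+:7]/[O-:1]` and the alkyne `COCC[C:3]#[CH:4]`. The whole step is drawn as `CC(C)/[CH:9]=[S+:7]/[O-:1].COCC[C:3]#[CH:4]>>COCC[C:3]1=[CH:4][C@@H:9](C(C)C)[S:7][O:1]1`.

In the sulfine, C9 carries the isopropyl group and a hydrogen and is drawn with a double bond to S7. S7 bears the formal positive charge and is joined to O1, which bears the formal negative charge. C9 and O1 are the two ends of the three-atom chain C9, S7, O1. In the alkyne, C3 and C4 are joined by a triple bond. C4 is the terminal carbon with its hydrogen, and C3 carries the chain that ends in the methoxy group.

The step drawn here, read from left to right, is a 1,3-dipolar cycloaddition of a sulfine (a thiocarbonyl oxide) to an alkyne. This sulfine has two forms, and this step starts from the one with the larger group on carbon across from the oxygen; its barrier and reaction energy count from that form alone.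

The product side shows what must happen to these atoms. C9-C4 forms and O1-C3 forms, so a ring of five atoms closes: C3, C4, C9, S7 and O1. Both new bonds end on the alkyne carbons, one on the carbon with the hydrogen and one on the carbon with the chain. C9-S7 drops to a single bond, and the triple bond between C3 and C4 is drawn as a double bond in the ring. The formal charges are gone from the drawn product.

Energies and bond orders now come into play. What follows is electronic energy at B3LYP-D3(BJ)/def2-SVP in the gas phase, with each barrier counted from the complex of the two partners, wherever nothing else is named. By bond order is meant the Wiberg bond order in the IAO basis.

How far apart do C9 and C4, and O1 and C3, stand near the start of the stretch in which the bonds change? At 4% of the stretch of the path in which the bonds change, the electronic energy at B3LYP-D3(BJ)/def2-SVP in the gas phase is 10.3 kcal/mol above the complex of the two partners, with C9-C4 at 2.56 Å (bond order 0.07), O1-C3 at 2.62 Å (0.05).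

Where on the path does the transition state lie? The transition state is reached at 36% of the stretch of the path in which the bonds change.

How high is that transition state? The computed climb is a barrier of 17.1 kcal/mol above the complex of the two partners, in electronic energy at B3LYP-D3(BJ)/def2-SVP in the gas phase. Beside it stands a barrier of 23.8 kcal/mol above the complex of the two partners, in electronic energy at ωB97M-V/def2-TZVP//B3LYP-D3(BJ)/def2-SVP in the gas phase.

How far have the two forming bonds changed at the transition state? At the transition state the two forming bonds stand, on average, at 30% of their change in bond order; under 40% counts as early and over 60% as late, so it is early; the per cent of the stretch measures something else, the place on the way.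

Do C9-C4 and O1-C3 change together or one after the other? Along the path C9-C4 changes before O1-C3. C9-C4 is half changed at 43% of the stretch of the path in which the bonds change, and O1-C3 is half changed at 59% of that stretch. The path runs in one stage.

Return now to the same two pairs of atoms, C9 with C4 and O1 with C3. At 98% of the stretch of the path in which the bonds change, the electronic energy at B3LYP-D3(BJ)/def2-SVP in the gas phase is 37.9 kcal/mol below the complex of the two partners, with C9-C4 at 1.56 Å (bond order 0.99), O1-C3 at 1.47 Å (0.97).

From the point at 98% of that stretch the energy has 22.9 kcal/mol yet to fall to the minimum at the product end of the path. The calculation gives a reaction energy of -60.8 kcal/mol between the minima at the two ends of the path, in electronic energy at B3LYP-D3(BJ)/def2-SVP in the gas phase. Oxidised sulfur needs a larger basis than def2-SVP. On the same geometries the more reliable ωB97M-V/def2-TZVP gives this step a reaction energy of -50.8 kcal/mol.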